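The question is which bonds this step changes, and what margin belongs on a computed value for a further step of its class. The groups at the reacting atoms stand in the drawing: `C[CH2:4][C@@H:1](CCC#N)[N+:3](C)(C)[O-:9]>>C/[CH:4]=[CH:1]/CCC#N.C[N:3](C)[OH:9]`. The step drawn here, read from left to right, is a Cope elimination.

The left side is one molecule, an amine oxide. Its nitrogen, N3, bears two methyl groups and the oxygen O9, with a formal positive charge on N3 and a formal negative charge on O9. N3 is bonded to C1, a stereocentre as drawn, which also bears one hydrogen, a chain of two methylene groups ending in the cyano group, and C4. C4 is a methylene carbon with a methyl group on it, and H4 is one of its two hydrogens. The right side holds two neutral molecules. One is the nitrile `C/[CH:4]=[CH:1]/CCC#N`, with the methyl group on C4 and the cyano-bearing chain on C1, drawn trans across the double bond between these two carbons. The other is the hydroxylamine `C[N:3](C)[OH:9]`, in which O9 carries the former H4. Two bonds break, C1-N3 and H4-C4, and H4 passes to O9, where H4-O9 forms. C4-C1 rises to a double bond. C1 is no stereocentre on the right side, and the formal charges on N3 and O9 are gone.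

The two levels differ in how the energy is computed, not in the structures: the geometries are those of B3LYP-D3(BJ)/def2-SVP; by reaction energy is meant the difference between the separate, relaxed molecules of the two sides; the energies are electronic, in the gas phase. For this step the calculation gives a reaction energy of 4.2 kcal/mol at B3LYP-D3(BJ)/def2-SVP and of 1.6 kcal/mol at B3LYP-D3(BJ)/def2-TZVP; that is a shift of -2.6 kcal/mol. For this class (81 counted steps), the shift has a median of -3.1 kcal/mol, eight of ten from -4.4 kcal/mol to -2.0 kcal/mol; this step, not one of those counted, lies inside that span. Given a further step of the class, the estimate of the reaction energy at B3LYP-D3(BJ)/def2-TZVP is the value at B3LYP-D3(BJ)/def2-SVP less 3.1 kcal/mol, give or take 1.3 kcal/mol (how far that span reaches from its median); it is the shift's spread that the margin measures: how near either level comes to the true value is another matter. Applied to this step, the rule turns 4.2 kcal/mol into 1.1 kcal/mol (less 3.1 kcal/mol), against 1.6 kcal/mol at B3LYP-D3(BJ)/def2-TZVP; the difference, 0.5 kcal/mol, is inside the margin; if the 3.1 kcal/mol is left out, the gap comes to 2.6 kcal/mol.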